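`C/[CH:2]=[CH:4]/[CH2:9][O:8]/[CH:6]=[CH:1]/C1CC1>>C[C@H:2]([CH:4]=[CH2:9])[C@@H:1](C1CC1)[CH:6]=[O:8]`

`C/[CH:2]=[CH:4]/[CH2:9][O:8]/[CH:6]=[CH:1]/c1cccc(C(F)(F)F)c1>>C[C@@H:2]([CH:4]=[CH2:9])[C@H:1](c1cccc(C(F)(F)F)c1)[CH:6]=[O:8]`

One class holds both reactions shown: taken from left to right as drawn, either one is a Claisen-type [3,3]-sigmatropic rearrangement of an allyl vinyl or allyl aryl ether, sulfide or amine.

One change between the two structures: the group on C1, a cyclopropyl ring in the cyclopropyl member and a substituted benzene ring in the 3-(trifluoromethyl)phenyl member. Left-hand side, both members: an ether with O8 as its oxygen. O8 carries C6 on one side, and C6 is double-bonded to C1. On the other side O8 carries C9, a methylene carbon attached to C4, and C4 is double-bonded to C2, which bears a methyl group.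

Right-hand side, both members: an open-chain aldehyde, with C6 as the carbonyl carbon and O8 as its oxygen. C6 is attached to C1, C1 to C2, and C2 carries the methyl group and a vinyl group made of C4 and C9.

New on the right-hand side: C1-C2 forms. Gone from it: O8-C9 breaks. As drawn, C6-O8 rises to a double bond and C9-C4 rises to a double bond, while C1-C6 drops to a single bond and C4-C2 drops to a single bond.

The changed group sits directly on C1, an atom whose bonds change. On the left-hand side C1 is the end of the double bond to C6; on the right-hand side C1 holds the new bond to C2. The group's own atoms have no bond among those that change.

One definition serves both members: right-hand side less left-hand side, taken between the reactant and the product, each at its lowest located minimum; lower means further towards the negative; at 1.0 kcal/mol or less apart, two reaction energies are too close to call; the four numbers rest on the structures optimised at B3LYP-D3(BJ)/def2-SVP, on which the harmonic frequencies are computed at the same level; only the kind of energy changes; level and medium stay B3LYP-D3(BJ)/def2-SVP and the gas phase; each free energy is that of ideal gases at 1 atm and 298.15 K.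

In electronic energy the reaction energy of the cyclopropyl member is -13.4 kcal/mol and that of the 3-(trifluoromethyl)phenyl member -10.4 kcal/mol, so that the cyclopropyl member lies 3.0 kcal/mol lower.

Taken in free energy, the reaction energy is -13.0 kcal/mol in the cyclopropyl member's case and -9.4 kcal/mol in the 3-(trifluoromethyl)phenyl member's: the cyclopropyl member is lower in reaction energy by 3.6 kcal/mol.

The 3-(trifluoromethyl)phenyl member's reaction energy less the cyclopropyl member's equals the energy of an exchange on paper, in which the 3-(trifluoromethyl)phenyl member's reaction runs forwards and the cyclopropyl member's backwards.

On going from electronic energy to free energy the reaction energy of the cyclopropyl member shifts by +0.4 kcal/mol, the one of the 3-(trifluoromethyl)phenyl member by +1.0 kcal/mol; the difference between the two changes by 0.6 kcal/mol, from +3.0 kcal/mol to +3.6 kcal/mol.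

For 1,477 pairs from 1,515 reactions of the class, this change of the kind of energy shifts a reaction energy by 0.7 kcal/mol and the difference within a pair by 0.6 kcal/mol, median sizes; in eight pairs out of ten the difference changes by at most 1.2 kcal/mol; 1,083 pairs can be ranked in electronic energy, and in free energy the ranking is unchanged in 939, reversed in none and lost, as too close, in 144; this pair is part of that count.

For a pair of the class that was not counted, the difference in free energy can be put equal to the one in electronic energy, a rule that is off by 1.2 kcal/mol or less eight times out of ten; the lower member stays the lower in 939 of 1,083 pairs that can be ranked; for a single reaction energy the median shift is 0.7 kcal/mol, above the difference's 0.6 kcal/mol yet under two times that; whether the harmonic treatment is right in itself, these counts do not say.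

Held against that rule, this pair's difference changes by 0.6 kcal/mol, within the rule's 1.2 kcal/mol; the cyclopropyl member stays the lower member, in electronic energy and in free energy.

How often such an estimate holds was counted on some computed cases of the class; for further cases it may hold less often.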